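Let us start with what is on the board. The reaction, as drawn for the methyl member, is `Fc1ccc([N:5]=[N+:1]=[N-:8])cc1.C[C:7]#[CH:9]>>C[c:7]1[n:5](-c2ccc(F)cc2)[n:1][n:8][cH:9]1`. The azide `[N-:8]=[N+:1]=[N:5]c1ccc(F)cc1` is common to both members: N5 carries the fluorophenyl ring, N1 stands in the middle of the chain, and N8 is the terminal nitrogen. Opposite it we draw two alkynes, `[CH:9]#[C:7]C` and `[CH:9]#[C:7]SC`. Both have a hydrogen on C9. They differ in the group on C7 and in nothing else: a methyl group in one, a methylthio group in the other. Two bonds form, N5-C7 and N8-C9, and the atoms N5, N1, N8, C9 and C7 close into a ring. The group we change sits directly on an atom that takes a new bond, and it ends up on the ring carbon next to N5.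

What would one expect from these structures alone? The forecaster reasoned that N5 would be the nucleophilic end of the azide and N8 the electrophilic end. It expected the methyl group to hardly polarize the triple bond. The forecaster argued that sulfur would donate a lone pair into the triple bond, and it pictured density moving to C9 and C7 being left electron poor. That polarity should suit the azide on this pathway: N5 should attack C7 and N8 should take up C9. The forecaster also thought that sulfur would lower the empty level of the alkyne, and it expected both frontier interactions to tighten at once. The forecaster concluded that the methylthio alkyne would have the lower barrier, and it guessed the size of the gap too.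

Unless something else is named, barriers are counted from the separated molecules and given in electronic energy, in the gas phase, at ωB97M-V/def2-TZVP//B3LYP-D3(BJ)/def2-SVP. On the direction of the effect, the blind forecast that the methylthio member would have the lower barrier holds: the barrier in electronic energy above the separated molecules at ωB97M-V/def2-TZVP//B3LYP-D3(BJ)/def2-SVP in the gas phase for the methylthio member, 18.8 kcal/mol, is lower than that for the methyl member, 20.3 kcal/mol. The blind forecast of 2.5 kcal/mol for the gap by which the methylthio member would lie below the other, both barriers taken in electronic energy above the separated molecules at ωB97M-V/def2-TZVP//B3LYP-D3(BJ)/def2-SVP in the gas phase, came out 1.0 kcal/mol too large, which counts as a hit. The barrier in electronic energy above the separated molecules at ωB97M-V/def2-TZVP//B3LYP-D3(BJ)/def2-SVP in the gas phase of the methylthio member lies 1.5 kcal/mol below that of the methyl member.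

We turn now to the two saddle points. By bond order is meant the Wiberg bond order in the IAO basis, by charge the IAO charge, at B3LYP-D3(BJ)/def2-SVP. The group stands on C7. The bond to look at next is N5-C7, with N8-C9 beside it at the other end of the alkyne. N8-C9 at the transition state of the methyl member, 2.08 Å, is shorter than N5-C7, 2.29 Å, and N5-C7 at the transition state of the methylthio member, 2.28 Å, is longer than N8-C9, 2.07 Å. Setting the two members side by side, the two members are about the same in the N5-C7 distance, the N8-C9 distance, the charge on N5, the charge on N8 and the charge on C9, all at the transition state. The transition state is early in both members.

Then we come to the atom that carries the group. The charge on C7 at the transition state of the methylthio member, -0.18 e, is more negative than that at the transition state of the methyl member, 0.02 e. The forecaster's picture of sulfur leaving C7 electron poor does not hold for these transition-state charges.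

The step ends in the rings `Cc1cnnn1-c1ccc(F)cc1` and `CSc1cnnn1-c1ccc(F)cc1`, and here the reaction energy in electronic energy between the separate, relaxed molecules of the two sides at ωB97M-V/def2-TZVP//B3LYP-D3(BJ)/def2-SVP in the gas phase for the methyl member, -70.7 kcal/mol, and that for the methylthio member, -71.2 kcal/mol, are about the same.

One more pair of barriers goes on the board: the barrier in electronic energy above the separated molecules at B3LYP-D3(BJ)/def2-SVP in the gas phase for the methylthio member, 12.4 kcal/mol, is lower than that for the methyl member, 14.3 kcal/mol.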